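`Br/[CH:2]=[CH:9]/COC/[CH:4]=[CH:6]/[CH:3]=[CH2:1]`

C1-C2 and C4-C9 are the bonds to be made in `Br/[CH:2]=[CH:9]/COC/[CH:4]=[CH:6]/[CH:3]=[CH2:1]>>Br[C@@H:2]1[CH2:1][CH:3]=[CH:6][C@@H:4]2COC[C@H:9]21`. The step drawn here, read from left to right, is an intramolecular Diels-Alder reaction. The reactant is an open chain holding three carbon-carbon double bonds and one ether oxygen. C1-C3 and C6-C4 are the two double bonds of the diene, linked through the single bond C3-C6, and C1 is its methylene end. C2-C9 is the third double bond, with bromine on C2. Two methylene groups with the oxygen between them form the tether from C4 to C9, one methylene on each of these carbons. The product is bicyclic, with configuration drawn at C2, C4 and C9. Its six-membered ring, all carbon, runs C1, C3, C6, C4, C9, C2; its five-membered ring consists of C4, C9, the two methylene carbons and the oxygen, and the rings share C4-C9. The new bond C1-C2 joins the methylene end to the carbon bearing bromine, and the new bond C4-C9 joins the two carbons bearing the tether. No bond is broken outright: C1-C3, C6-C4 and C2-C9 each drop to a single bond, and C3-C6 rises to a double bond. By reaction energy is meant the difference between the reactant and the product, each at its lowest located minimum; only the level of the energy changes: the geometries are those of B3LYP-D3(BJ)/def2-SVP; the comparison is of electronic energies in the gas phase. For this step the calculation gives a reaction energy of -35.0 kcal/mol at B3LYP-D3(BJ)/def2-SVP and of -29.4 kcal/mol at B3LYP-D3(BJ)/def2-TZVP; the shift is +5.6 kcal/mol. In this class, with 360 steps counted, the median shift is +6.1 kcal/mol and eight of ten fall between +5.0 kcal/mol and +7.9 kcal/mol; among those counted, this step lies inside that span. For a further step in this class, the estimate of the reaction energy at B3LYP-D3(BJ)/def2-TZVP is the value at B3LYP-D3(BJ)/def2-SVP plus 6.1 kcal/mol, usually to within 1.8 kcal/mol, as far as that span reaches from the median; what the margin covers is the shift's spread among the counted steps, not the error of either level. Applied to this step, the rule turns -35.0 kcal/mol into -28.9 kcal/mol (plus 6.1 kcal/mol); the value computed at B3LYP-D3(BJ)/def2-TZVP is -29.4 kcal/mol, 0.5 kcal/mol away, inside the margin.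

How often such an estimate holds was counted on some computed cases of the class; for further cases it may hold less often.

This step's reaction energy is better taken from ωB97M-V/def2-TZVP, which on the same geometries gives -38.5 kcal/mol.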